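`CC(=O)N(C)c1cc[c:8](-[c:4]2[n:1][o:2][c:3](=O)[o:7]2)cn1>>CC(=O)N(C)c1cc[c:8]([N:1]=[C:4]=[O:7])cn1.O=[C:3]=[O:2]`

`O=[c:3]1[o:2][n:1][c:4](-[c:8]2ccc(-c3ncco3)nc2)[o:7]1>>O=[C:3]=[O:2].c1coc(-c2cc[c:8]([N:1]=[C:4]=[O:7])cn2)n1`

One class holds both reactions shown: taken from left to right as drawn, either one is a loss of carbon dioxide from a dioxazolone to an isocyanate (the Lossen type).

The acetyl(methyl)amino member and the oxazol-2-yl member share the same reacting core. The left-hand side of each holds one molecule: a pyridine ring whose carbon C8 bears a five-membered dioxazolone ring through C4. In that five-membered ring, C4 is joined to N1, N1 to O2, O2 to C3, C3 to O7 and O7 back to C4, and C3 also holds a carbonyl oxygen. The right-hand side of each holds two molecules: the pyridine with an isocyanate group on C8, attached through N1, and carbon dioxide, made up of C3, O2 and the carbonyl oxygen.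

C8-N1 is the new bond on the right-hand side. Three bonds of the left-hand side are gone: C8-C4, N1-O2 and C3-O7. C4-O7 rises to a double bond in the isocyanate group, and O2-C3 rises to a double bond in carbon dioxide.

The one group that is changed stands on the pyridine carbon next to the ring nitrogen, across the ring from C8 and three ring bonds from it, counted either way round. The acetyl(methyl)amino member has the amide nitrogen bonded there. The oxazol-2-yl member has an oxazole ring bonded there, through its carbon between oxygen and nitrogen. On both sides of each reaction the group occupies that same carbon, which is neither an atom whose bonds change nor next to one.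

What is compared throughout is the electronic reaction energy in the gas phase; the structures of reactants and products were optimised once, at B3LYP-D3(BJ)/def2-SVP, and both levels use them; reaction energies are ranked with their signs, the more negative being the lower, and not ranked at 1.0 kcal/mol or less apart; right-hand side less left-hand side, taken between the separate, relaxed molecules of the two sides: that is either member's reaction energy.

At B3LYP/def2-SVP the reaction energy of the acetyl(methyl)amino member is -43.9 kcal/mol and that of the oxazol-2-yl member -45.5 kcal/mol: a difference of 1.6 kcal/mol, and the oxazol-2-yl member lies lower.

Taken at B3LYP-D3(BJ)/def2-SVP, the reaction energy is -40.4 kcal/mol in the acetyl(methyl)amino member's case and -42.0 kcal/mol in the oxazol-2-yl member's; the difference comes to 1.6 kcal/mol, and the lower value belongs to the oxazol-2-yl member.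

On paper, the oxazol-2-yl member's reaction forwards and the acetyl(methyl)amino member's backwards add up to an exchange, whose energy is the oxazol-2-yl member's reaction energy less the acetyl(methyl)amino member's.

Between B3LYP/def2-SVP and B3LYP-D3(BJ)/def2-SVP the shifts in reaction energy are +3.5 kcal/mol for the acetyl(methyl)amino member, +3.5 kcal/mol for the oxazol-2-yl member: the difference stays at -1.6 kcal/mol, the same to the tenth.

Within the class (269 counted pairs from 190 reactions), by size, reaction energies shift by 3.5 kcal/mol in the median and differences change by 0.1 kcal/mol; eight in ten differences change by no more than 0.3 kcal/mol; for the 106 pairs that can be ranked at B3LYP/def2-SVP, the ranking at B3LYP-D3(BJ)/def2-SVP is the same in 96, reversed in none and too close to call in 10; the pairs counted for the class include this pair.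

In the case of one more pair from this class, the difference at B3LYP/def2-SVP serves as the estimate at B3LYP-D3(BJ)/def2-SVP, to within 0.3 kcal/mol eight times out of ten; the ranking is kept in 96 of 106 ranked pairs; a difference changes by 0.1 kcal/mol in the median, a reaction energy on its own shifts by 3.5 kcal/mol: at least twice as much; the counts compare one setting with the other and give no verdict on either level.

In this pair the difference is the same to the tenth at both settings, within the rule's 0.3 kcal/mol; and the oxazol-2-yl member keeps the lower reaction energy from B3LYP/def2-SVP to B3LYP-D3(BJ)/def2-SVP.

How often such an estimate holds was counted on some computed cases of the class; for further cases it may hold less often.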